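What sits on the reacting atoms? In the drawn structures, partner A is `[O-:8][N+:6]#[C:5]C(F)(F)F`, which bears C5, N6 and O8, and partner B is `C[C:9](C)=[CH:1]C=O`, which bears C1 and C9. C5 carries a trifluoromethyl group and is joined through N6 to the formally negative O8. C9 carries two methyl groups, and C1 carries one hydrogen and the aldehyde group. The whole change is `FC(F)(F)[C:5]#[N+:6][O-:8].C[C:9](C)=[CH:1]C=O>>C[C:9]1(C)[C:5](C(F)(F)F)=[N:6][O:8][C@H:1]1C=O`. Two bonds form: C5-C9 is a new bond, and O8-C1 is a new bond as well. The product drawn is a ring of five atoms with the trifluoromethyl group, the two methyl groups and the aldehyde group on its carbons.

What would one say without a computer? The forecaster reasoned that the trifluoromethyl group pulls electron density out of its partner and makes C5 the electrophilic end. It mistook C9 for the electron-rich end of the alkene, though the aldehyde group makes this β carbon the electron-poor end, and from that mistaken premise reasoned that the main orbital interaction would join C5 and C9. The forecaster thought that the two methyl groups would push back and stretch this contact somewhat. The oxygen end was thought to be the less reactive terminus, so its bond was expected to trail at a somewhat greater distance. The forecaster expected a reactive pair, with a climb that the methyl groups should add to.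

How far apart are the atoms at the saddle point? The optimised structure, with the aldehyde carbonyl group s-cis to the reacting double bond and with the reacting atoms in a ring of five, shows C5-C9 at 2.16 Å and O8-C1 at 2.41 Å at the transition state. On the carbon-carbon distance, the forecast of 2.20 Å for C5-C9 came out 0.04 Å too long, which counts as a hit. The forecast of 2.32 Å for O8-C1 came out 0.09 Å too short, which counts as a hit.

Distances of unlike bonds are hard to weigh against one another. What else has to be known? For what comes next, the charges are IAO charges and the bond orders are of Wiberg's kind, in the IAO basis, at B3LYP-D3(BJ)/def2-SVP. By that measure the bond order of O8-C1 at the transition state, 0.19, is smaller than that of C5-C9, 0.33. Set against its whole change, C5-C9 stands at 34% of its change in bond order at the transition state, and O8-C1 stands at 20% of its change in bond order. Regarding the saddle point alone, the blind forecast that C5-C9 would be further along than O8-C1 at the transition state has the numbers leaning in its favour: they put C5-C9 ahead, though not by enough on every measure for a firm call. Over the whole course, along the path O8-C1 lags behind C5-C9, and along the path the bonds change in one stage.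

Which partner gives electrons? The frontier orbitals speak to that: the gap from the HOMO of partner A to the LUMO of partner B at B3LYP-D3(BJ)/def2-SVP, 6.6 eV, is larger than the gap from the HOMO of partner B to the LUMO of partner A at B3LYP-D3(BJ)/def2-SVP, 5.9 eV.

How high is the climb? A convention must come before any energy: the level is ωB97M-V/def2-TZVP//B3LYP-D3(BJ)/def2-SVP in the gas phase and the energies are given in electronic energy, unless something else is named; a barrier is counted from the separated molecules. The calculation finds a barrier of 13.8 kcal/mol in electronic energy above the separated molecules at ωB97M-V/def2-TZVP//B3LYP-D3(BJ)/def2-SVP in the gas phase. Against this number, the blind forecast of 13.0 kcal/mol for the barrier in electronic energy above the separated molecules at ωB97M-V/def2-TZVP//B3LYP-D3(BJ)/def2-SVP in the gas phase came out 0.8 kcal/mol too low, which counts as a hit. How much does the choice of method matter? Across the methods, the barrier in electronic energy above the separated molecules in the gas phase, always with the saddle point and the minima on both sides as optimised at B3LYP-D3(BJ)/def2-SVP, comes to 8.3 kcal/mol at B3LYP-D3(BJ)/def2-SVP, 11.4 kcal/mol at M06-2X/6-31G(d), 13.7 kcal/mol at ωB97X-D/6-311+G(d,p), 16.3 kcal/mol at ωB97X-D/def2-TZVP and 13.8 kcal/mol at ωB97M-V/def2-TZVP. Where does the step end? The isoxazoline ring is reached with a reaction energy of -50.7 kcal/mol in electronic energy between the separate, relaxed molecules of the two sides at ωB97M-V/def2-TZVP//B3LYP-D3(BJ)/def2-SVP in the gas phase.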